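`N#Cc1cccc([C@H:4]2[CH:3]=[CH:7][CH2:9][CH:11]=[CH:6]2)c1`

The reacting carbon C4 carries two things besides its ring neighbours C3 and C6: the hydrogen H4 and a benzene ring with a cyano group meta to the point of attachment. Across the six-membered ring stands the other reacting carbon, C9, a methylene group between C7 and C11, and H9 is one of its two hydrogens. The two ring double bonds, C3-C7 and C11-C6, lie on either side, each with one end on a neighbour of C4 and the other end on a neighbour of C9. The step as drawn is `N#Cc1cccc([C@H:4]2[CH:3]=[CH:7][CH2:9][CH:11]=[CH:6]2)c1>>N#Cc1cccc(-[c:4]2[cH:3][cH:7][cH:9][cH:11][cH:6]2)c1.[H][H]`. As drawn, from left to right, this step is a loss of dihydrogen from a cyclohexa-1,4-diene to an arene. Two bonds to hydrogen break, H4-C4 and C9-H9. The two hydrogens leave joined: H4-H9 is the one new bond as drawn, and it makes a free molecule of dihydrogen. Around the ring, C4-C3, C4-C6, C7-C9 and C9-C11 are single as drawn in the reactant, and each gains double-bond character. C3-C7 and C11-C6 stand as double bonds in the reactant and as ring bonds of the arene in the product. The cyano group, its benzene ring and the bond joining that ring to C4 stay as drawn. What is new in the product is a second benzene ring, built from the six carbons of the diene, which makes the molecule a biphenyl with one cyano group. In it C4 bears the cyano-substituted ring and no hydrogen, and C9 bears one hydrogen. The geometries come from B3LYP-D3(BJ)/def2-SVP; the barriers, electronic energies in the gas phase, count from the reactant at its lowest located minimum. Between B3LYP-D3(BJ)/def2-SVP and ωB97M-V/def2-TZVP this step's barrier moves by +3.4 kcal/mol: from 45.6 kcal/mol to 49.0 kcal/mol. Of its class 73 steps are computed alike: for them that move has a median of +3.6 kcal/mol, and eight of ten lie between +3.2 kcal/mol and +4.0 kcal/mol: this step lies inside that span. The barrier at B3LYP-D3(BJ)/def2-SVP with the class's median added came within 0.4 kcal/mol of the barrier at ωB97M-V/def2-TZVP in eight of ten or more of these steps: allow for as much on a next step of the class. This step's own sum, 49.2 kcal/mol, misses its barrier at ωB97M-V/def2-TZVP by 0.2 kcal/mol: within the allowance.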